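In `C[S@:5](=[O:6])[CH2:8]/[CH:7]=[CH:9]/c1ccc(Cl)cc1>>C[S:5][O:6][C@@H:9](c1ccc(Cl)cc1)[CH:7]=[CH2:8]`, C9-O6 forms. In the same step, C8-S5 breaks. As drawn, from left to right, this step is a [2,3]-sigmatropic rearrangement of an allylic sulfoxide or selenoxide (the Mislow-Evans type).

Read from the drawing, S5 carries a methyl group, O6 and the methylene carbon C8. C8 is joined to C7, and C7 is double-bonded to C9, which bears the chlorophenyl ring. On the product side, O6 is bonded to both S5 and C9, and the chain ends in a vinyl group made of C7 and C8. C9-C7 drops to a single bond, C7-C8 rises to a double bond, and S5-O6 drops to a single bond. At the transition state the reacting atoms form a ring of five atoms: S5, O6, C9, C7 and C8.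

This one saddle point can carry several numbers as its barrier, all of them correct. How high is it? From which starting point is the climb counted? And what becomes of the number when the level of theory changes while the structures stay as they are?

A convention comes first: barriers are counted from the reactant at its lowest located minimum; unless something else is named they are given in electronic energy, in the gas phase, at ωB97M-V/def2-TZVP//B3LYP-D3(BJ)/def2-SVP. The calculation puts the step at a barrier in electronic energy above the reactant at its lowest located minimum at ωB97M-V/def2-TZVP//B3LYP-D3(BJ)/def2-SVP in the gas phase that comes to 26.3 kcal/mol.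

The reactant is one molecule, and the path begins at a minimum of its own. From that second starting point, the saddle point lies at a barrier in electronic energy above the minimum at the reactant end of the path at ωB97M-V/def2-TZVP//B3LYP-D3(BJ)/def2-SVP in the gas phase that comes to 25.6 kcal/mol.

Now for the level of theory, with the count returned to the lowest minimum. Across the levels on hand, keeping the structures of the saddle point and of the minima on both sides as B3LYP-D3(BJ)/def2-SVP gave them, the barrier in electronic energy above the reactant at its lowest located minimum in the gas phase is 13.3 kcal/mol at B3LYP-D3(BJ)/def2-SVP, 17.4 kcal/mol at PBE0-D3(BJ)/def2-SVP, 23.9 kcal/mol at PBE0-D3(BJ)/def2-TZVP, 20.1 kcal/mol at ωB97X-D/def2-SVP and 26.3 kcal/mol at ωB97M-V/def2-TZVP.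

Each of the intermediate entries can be set beside the level that produced the geometries. For the first pairing, going from B3LYP-D3(BJ)/def2-SVP to PBE0-D3(BJ)/def2-SVP//B3LYP-D3(BJ)/def2-SVP, in electronic energy in the gas phase, raises the barrier, counted from the reactant at its lowest located minimum, by 4.1 kcal/mol. Keeping the same functional family, going from B3LYP-D3(BJ)/def2-SVP to PBE0-D3(BJ)/def2-TZVP//B3LYP-D3(BJ)/def2-SVP, in electronic energy in the gas phase, raises the barrier, counted from the reactant at its lowest located minimum, by 10.6 kcal/mol. In the remaining pairing, going from B3LYP-D3(BJ)/def2-SVP to ωB97X-D/def2-SVP//B3LYP-D3(BJ)/def2-SVP, in electronic energy in the gas phase, raises the barrier, counted from the reactant at its lowest located minimum, by 6.8 kcal/mol.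

Where does the step lead, once the saddle point is passed? The step has a reaction energy in electronic energy between the minima at the two ends of the path at B3LYP-D3(BJ)/def2-SVP in the gas phase that comes to -6.0 kcal/mol. It also has a reaction energy in electronic energy between the minima at the two ends of the path at ωB97M-V/def2-TZVP//B3LYP-D3(BJ)/def2-SVP in the gas phase that comes to 2.7 kcal/mol.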